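Drawn out, the step joins a ring diene to an alkyne: `Cl[C:5]1=[CH:9][CH:1]=[CH:7]CC1.O=[N+]([O-])[C:8]#[C:6]C(F)(F)F>>O=[N+]([O-])[C:8]1=[C:6](C(F)(F)F)[C@H:7]2CC[C@:5]1(Cl)[CH:9]=[CH:1]2`. The alkyne `O=[N+]([O-])[C:8]#[C:6]C(F)(F)F` carries a nitro group on C8 and a trifluoromethyl group on C6. In the chloro member the diene is `Cl[C:5]1=[CH:9][CH:1]=[CH:7]CC1`, and in the cyano member it is `N#C[C:5]1=[CH:9][CH:1]=[CH:7]CC1`. Two bonds form, C5-C8 and C7-C6, closing a new ring. In the same step C9-C1 rises to a double bond, while C5-C9 and C1-C7 drop to single bonds and C8-C6 drops from a triple to a double bond. The one group that differs sits on C5, an atom that gains a bond.

What should that group do to the barrier? The forecaster reasoned that the nitro and trifluoromethyl groups would pull density from the triple bond. It reasoned that a diene richer in electrons would therefore react faster. Chlorine was thought to donate through its lone pairs and to support positive character at C5. The forecaster expected the cyano group to drain density from the diene and to destabilize positive character at C5. The forecaster concluded that the chloro diene would have the lower barrier; it also guessed how wide the gap would be.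

For the energies, the level is ωB97M-V/def2-TZVP//B3LYP-D3(BJ)/def2-SVP in the gas phase, the energies are given in electronic energy and a barrier is counted from the separated molecules, unless something else is named. On the two barriers, the blind forecast that the chloro member would have the lower barrier holds: the barrier in electronic energy above the separated molecules at ωB97M-V/def2-TZVP//B3LYP-D3(BJ)/def2-SVP in the gas phase for the cyano member, 11.3 kcal/mol, is higher than that for the chloro member, 8.9 kcal/mol. Set side by side, the barrier in electronic energy above the separated molecules at ωB97M-V/def2-TZVP//B3LYP-D3(BJ)/def2-SVP in the gas phase of the chloro member lies 2.4 kcal/mol below that of the cyano member. The blind forecast of 3.0 kcal/mol for the gap by which the chloro member would lie below the other, both barriers taken in electronic energy above the separated molecules at ωB97M-V/def2-TZVP//B3LYP-D3(BJ)/def2-SVP in the gas phase, came out 0.6 kcal/mol too large, which counts as a hit.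

Now to the transition states, where bond orders are Wiberg bond orders in the IAO basis and charges are IAO charges, at B3LYP-D3(BJ)/def2-SVP. The group stands on C5. The next bond to ask about is C5-C8. The share of its change in bond order that C5-C8 has made at the transition state of the cyano member, 16%, is larger than that at the transition state of the chloro member, 8%. For the other new bond, the share of its change in bond order that C7-C6 has made at the transition state of the chloro member, 40%, is larger than that at the transition state of the cyano member, 31%. Within each member, at the transition state of the chloro member, C5-C8 is less advanced than C7-C6, and C7-C6 is further along than C5-C8 at the transition state of the cyano member. Along the path, the transition state is early in both members.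

What of the atoms at the two ends of the diene? On the substituted end, the charge on C5 at the transition state of the cyano member, 0.00 e, is more negative than that at the transition state of the chloro member, 0.05 e. On the opposite end, the charge on C7 at the transition state of the chloro member, -0.10 e, is more negative than that at the transition state of the cyano member, -0.07 e. Across the alkyne, the two members are about the same in the charge on C8 and the charge on C6, all at the transition state.

The step ends in a bridged product, `O=[N+]([O-])C1=C(C(F)(F)F)[C@@H]2C=C[C@@]1(Cl)CC2` for chlorine and `N#C[C@@]12C=C[C@@H](CC1)C(C(F)(F)F)=C2[N+](=O)[O-]` for the cyano group. Comparing the two ends of the step, the reaction energy in electronic energy between the separate, relaxed molecules of the two sides at ωB97M-V/def2-TZVP//B3LYP-D3(BJ)/def2-SVP in the gas phase for the chloro member, -70.6 kcal/mol, is lower than that for the cyano member, -66.4 kcal/mol. A second pair of barriers stands beside the first: the barrier in electronic energy above the separated molecules at B3LYP-D3(BJ)/def2-SVP in the gas phase for the cyano member, 4.1 kcal/mol, is higher than that for the chloro member, -0.9 kcal/mol.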